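Two methyl groups, an oxygen and a cyclobutane ring surround the nitrogen in the step `C[N+:7](C)([O-:6])[C@H:4]1CC[CH2:5]1>>C[N:7](C)[OH:6].C1C[CH:5]=[CH:4]1`. The step drawn here, read from left to right, is a Cope elimination. The reactant `C[N+:7](C)([O-:6])[C@H:4]1CC[CH2:5]1` is the amine oxide of cyclobutyldimethylamine. N7 carries the formal positive charge and O6 the formal negative charge, and the molecule as a whole is neutral. Four single bonds leave N7: to the two methyl carbons, to O6 and to the ring carbon C4. C4 bears one hydrogen besides N7 and has two ring neighbours, C5 and a methylene carbon. C5 is itself a methylene carbon, with H5 and a second hydrogen on it. The two ring carbons that carry no label are also methylene groups, and none of their bonds is among those that change. Along the bonds of the reactant, the path from O6 to H5 runs through N7, then C4, then C5: the oxygen and the hydrogen it receives belong to one molecule, and the equation holds no second reagent. One bond forms and two break. H5-O6 forms, H5-C5 breaks and C4-N7 breaks, and C5-C4 rises to a double bond. The reactant splits into two neutral molecules. One is `C[N:7](C)[OH:6]`, in which O6 now bears the former H5 as a hydroxyl group and N7 has no formal charge. The other is `C1C[CH:5]=[CH:4]1`, in which the four-membered ring stays closed and C4 and C5 each bear one hydrogen on the new double bond. Both barriers are electronic energies in the gas phase, counted from the reactant at its lowest located minimum, on geometries from B3LYP-D3(BJ)/def2-SVP. The barrier of this step: 26.1 kcal/mol at B3LYP-D3(BJ)/def2-SVP; 29.0 kcal/mol at B3LYP-D3(BJ)/def2-TZVP; the move, +2.9 kcal/mol. Of its class 58 steps are computed alike: for them that move has a median of +2.9 kcal/mol, and eight of ten lie between +1.7 kcal/mol and +3.7 kcal/mol: this step lies inside that span. A next step of this class computed alike: its barrier at B3LYP-D3(BJ)/def2-SVP plus the class's median, give or take 1.2 kcal/mol, is what to expect at B3LYP-D3(BJ)/def2-TZVP: it held in eight of ten or more of these steps. On this step itself 26.1 kcal/mol with the median added gives 29.0 kcal/mol, 0.0 kcal/mol from the 29.0 kcal/mol at B3LYP-D3(BJ)/def2-TZVP: within that allowance.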